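The forecaster saw the drawn reactant `[H]/N=[CH:6]/[CH:8](C)[C:1](=O)O`, the two products `C[CH:8]=[C:6]=N` and `O=[CH:1]O`, and the list of bonds that change. It saw no energy, no length and no bond order. What do the drawings alone tell? H6 sits on the imine carbon C6, and C6 is joined to C8, which carries a methyl group and the carboxyl carbon C1. In the products the former H6 stands on C1. The bond C6-H6 breaks, C8-C1 breaks, and C1-H6 forms. The reacting atoms C6, H6, C1 and C8 close a ring of four atoms at the transition state.

How high would the barrier be? The forecaster reasoned that a hydrogen bridging two carbons set one atom apart would meet awkward angles. It thought that the electrons of the breaking carbon-carbon bond could pass only poorly into the new bond to hydrogen. In the forecaster's view the carboxyl carbon would be a poor acceptor for this hydrogen, and the imine carbon should give it up unwillingly. From this a very high barrier was expected.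

Where would the hydrogen stand? The forecaster pictured it at intermediate distances from both carbons, and it expected the hydrogen to be somewhat closer to the carbon that it joins. The forecaster judged the cumulated product costly to build, so the transition state should be late.

The geometry comes before any energy. At the start the optimised structure has C6-H6 measuring 1.11 Å at the reactant end of the path and C8-C1 measuring 1.52 Å. At the saddle point the new bond to hydrogen appears as C1-H6 measuring 1.25 Å at the transition state. On this distance, the forecast of 1.40 Å for C1-H6 is 0.15 Å longer than the calculated value and counts as a hit.

What of the bond that H6 leaves? The same structure shows C6-H6 measuring 1.89 Å. The forecast of 1.50 Å for C6-H6 is 0.39 Å shorter than the calculated value.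

The carbon-carbon bond is the third to ask about, and the calculation finds C8-C1 measuring 1.62 Å.

How far has each bond come? A convention is needed here: charges are IAO charges and bond orders are Wiberg bond orders in the IAO basis, at B3LYP-D3(BJ)/def2-SVP. By this count C6-H6 has made 84% of its change in bond order at the transition state, and C1-H6 has made 75% of its change in bond order. For the carbon-carbon bond, C8-C1 has made 19% of its change in bond order. As to the sequence, along the path C6-H6 changes before C8-C1, and along the path C6-H6 and C1-H6 change together. Over the whole set, the three forming and breaking bonds have made 59% of their change in bond order on average at the transition state. That leads to the place of the saddle point on the path: the blind forecast that the transition state would be late does not hold: the transition state is central.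

What does the hydrogen carry while it moves? The computed charges show a charge of 0.11 e on H6 at the reactant end of the path and a charge of -0.03 e on H6 at the transition state. The carbon that it leaves has a charge of 0.05 e on C6 at the reactant end of the path and a charge of 0.34 e on C6 at the transition state.

Now the energies, with their convention: unless something else is named, an energy here is an electronic energy at ωB97M-V/def2-TZVP on geometries from B3LYP-D3(BJ)/def2-SVP in the gas phase, and a barrier is counted from the minimum at the reactant end of the path. The end of the path is reached with a reaction energy in electronic energy between the minima at the two ends of the path at ωB97M-V/def2-TZVP//B3LYP-D3(BJ)/def2-SVP in the gas phase that comes to 29.4 kcal/mol. How high is the climb to the saddle point? Two other functionals are asked beforehand. One gives a barrier of 90.7 kcal/mol in electronic energy above the minimum at the reactant end of the path at B3LYP-D3(BJ)/def2-SVP in the gas phase. Another gives a barrier of 92.3 kcal/mol in electronic energy above the minimum at the reactant end of the path at M06-2X/def2-TZVP//B3LYP-D3(BJ)/def2-SVP in the gas phase. The third calculation arrives at a barrier of 92.2 kcal/mol in electronic energy above the minimum at the reactant end of the path at ωB97M-V/def2-TZVP//B3LYP-D3(BJ)/def2-SVP in the gas phase. Against this value, the blind forecast of 70.0 kcal/mol for the barrier in electronic energy above the minimum at the reactant end of the path at ωB97M-V/def2-TZVP//B3LYP-D3(BJ)/def2-SVP in the gas phase lies 22.2 kcal/mol under the calculated value.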